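Which bonds does this step break, which does it change, and what margin belongs on a further step of its class? The groups at the reacting atoms can be read off the drawing: `C[C@H:3]1[CH:4]=[C:9](c2cccc(F)c2)[CH2:5][C:2]1=[O:6]>>C/[CH:3]=[CH:4]/[C:9](c1cccc(F)c1)=[CH2:5].[C-:2]#[O+:6]`. The step drawn here, read from left to right, is a cheletropic loss of carbon monoxide from a cyclic ketone to a diene. The ketone carbon C2 is double-bonded to O6 and has two carbon neighbours. One neighbour, C3, carries a methyl group and one hydrogen and is drawn as a stereocentre. The other neighbour, C5, is a methylene carbon. C3 is also bonded to C4, which carries one hydrogen, and C5 is also bonded to C9, which carries a meta-fluorophenyl group. C4-C9 is a double bond in the reactant. The reactant is a cyclopentenone, a five-membered cyclic ketone with one carbon-carbon double bond in the ring. Two molecules stand on the product side. One is carbon monoxide, where C2-O6 is drawn as a triple bond, with a formal negative charge on C2 and a formal positive charge on O6. The other is an open-chain diene, with C5 as its methylene end. C3-C2 and C5-C2 break, and no bond forms between atoms that were unbonded in the reactant. C3-C4 rises to a double bond, drawn trans. C9-C5 rises to a double bond, and C4-C9 drops to a single bond. The comparison is of electronic energies in the gas phase; only the level of the energy changes: the geometries are those of B3LYP-D3(BJ)/def2-SVP; reaction energies are differences between the separate, relaxed molecules of the two sides. From B3LYP/def2-SVP to B3LYP-D3(BJ)/def2-SVP this step's reaction energy goes from 26.8 kcal/mol to 30.3 kcal/mol: a shift of +3.5 kcal/mol. In this class, with 454 steps counted, the shift has a median of +3.7 kcal/mol, eight of ten from +2.7 kcal/mol to +4.2 kcal/mol; among those counted, this step lies inside that span. As to a further step of the class, the reaction energy at B3LYP-D3(BJ)/def2-SVP is estimated as the one at B3LYP/def2-SVP plus 3.7 kcal/mol, with a margin of 1.0 kcal/mol, that span's farthest reach from its median; the margin tells how well the one level can stand in for the other in this class, not how accurate either is. Worked on this step, 26.8 kcal/mol plus 3.7 kcal/mol makes 30.5 kcal/mol, where B3LYP-D3(BJ)/def2-SVP gives 30.3 kcal/mol, a gap of 0.2 kcal/mol, inside the margin. With the geometries unchanged, a better level, ωB97M-V/def2-TZVP, gives this step a reaction energy of +24.8 kcal/mol.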